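`CC(C)c1ccc(-[c:1]2[n:3][s:8][c:9](=O)[o:6]2)o1>>CC(C)c1ccc([C:1]#[N+:3][S-:8])o1.O=[C:9]=[O:6]`

`O=[c:9]1[o:6][c:1](-c2ccc(-c3cc(F)cc(F)c3)o2)[n:3][s:8]1>>O=[C:9]=[O:6].Fc1cc(F)cc(-c2ccc([C:1]#[N+:3][S-:8])o2)c1`

Each of the two reactions drawn here, read from left to right, is a loss of carbon dioxide from a 1,3,4-oxathiazol-2-one to a nitrile sulfide.

The single change between the two structures is one substituent on a furan ring: the isopropyl member carries an isopropyl group there, and the 3,5-difluorophenyl member carries a 3,5-difluorophenyl group, a benzene ring with fluorine on both meta positions. The rest of the two reactants is drawn alike. Each reactant is a five-membered heterocycle joined through one ring carbon to a furan. Around the heterocycle the atoms run C1, N3, S8, C9, O6 and back to C1, and C9 also bears a carbonyl oxygen. C1 holds the furan at one of the two carbons next to the furan oxygen. The varied group stands on the other carbon next to that oxygen. It therefore stands on no atom that loses a bond and on no neighbour of one. In both members, two bonds break, C1-O6 and S8-C9, and the ring opens into two fragments. C9-O6 rises to a double bond, and C9, O6 and the carbonyl oxygen leave as carbon dioxide. The other product keeps the furan and the varied group. Its chain of C1, N3 and S8 is drawn with a triple bond C1-N3, a formal positive charge on N3 and a formal negative charge on S8.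

Both media use one set of geometries, optimised in the gas phase; no lower barrier is named where the two lie within 1.0 kcal/mol; every barrier below is an electronic energy at B3LYP-D3(BJ)/def2-SVP; both members' barriers are counted from the reactant at its lowest located minimum. In the gas phase the calculation gives 34.7 kcal/mol for the isopropyl member and 35.4 kcal/mol for the 3,5-difluorophenyl member; the gap, 0.7 kcal/mol, is too close to call. In a conductor-like polarizable continuum model of toluene one finds a barrier of 34.2 kcal/mol for the isopropyl member and of 35.5 kcal/mol for the 3,5-difluorophenyl member; the gap is 1.3 kcal/mol, and the lower barrier is the isopropyl member's. Going from the gas phase to the conductor-like model of toluene, the barrier of the isopropyl member moves by -0.5 kcal/mol, that of the 3,5-difluorophenyl member by +0.1 kcal/mol; the 3,5-difluorophenyl member's barrier less the isopropyl member's makes a gap of +0.7 kcal/mol before the change and of +1.3 kcal/mol after, a move of 0.6 kcal/mol. Across 189 counted pairs of 157 reactions in this class, 0.5 kcal/mol is the median size of a barrier's move and 0.3 kcal/mol that of a gap's; eight of ten gaps move by 0.6 kcal/mol or less; taken over the 73 pairs whose gap is called in the gas phase: the same order in the conductor-like model of toluene in 63, the other order in none, too close to call in 10; this pair is among those counted. When a further pair of the class is taken up, take the gap in the gas phase as the estimate of the gap in the conductor-like model of toluene, usually to within 0.6 kcal/mol; a single barrier moves further, though by less than twice as much: 0.5 kcal/mol in the median against 0.3 kcal/mol; these numbers leave aside how near the continuum model comes to the truth. The gap of this pair moves by 0.6 kcal/mol, which lies within the 0.6 kcal/mol that covers eight cases of ten; too close to call in the gas phase, the pair's order is called in the conductor-like model of toluene: the isopropyl member has the lower barrier.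

How often such an estimate holds was counted on some computed cases of the class; for further cases it may hold less often.

Outside that comparison, on the same geometries, the more reliable ωB97M-V/def2-TZVP gives gas-phase barriers of 42.2 kcal/mol for the isopropyl member and 43.9 kcal/mol for the 3,5-difluorophenyl member. By those values the isopropyl member has the lower barrier.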